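Bonds to make and break in `C[C:6](OC[CH:3](C)O)=[O:8]>>C[C:6]1([OH:8])OC[C:3]1(C)O`: C3-C6 and O8-H3 form, C3-H3 breaks. Its class: steps of two public data sets, computed anew, in which bonds between the same elements form, break and change their order in the same pattern.

The reactant is an acetate ester of propanediol with one hydroxyl group still free, and neither side of the reaction carries a formal charge. C6 is the carbonyl carbon: it bears a methyl group, the doubly bonded O8 and the ester oxygen. The ester oxygen leads on to a methylene carbon, and the methylene carbon is joined to C3. C3 is the alcohol carbon: it bears a methyl group, a hydroxyl group, the methylene carbon and H3. Two atoms, the ester oxygen and the methylene carbon, stand between C3 and C6 along the chain, and the reactant has no bond between these two carbons. O8 carries no hydrogen in the reactant. H3 moves from C3 to O8, and C3 takes C6 as a partner in its place. C6-O8 drops to a single bond. The ester oxygen keeps both of its bonds, and the hydroxyl group on C3 stays as drawn. At the saddle point the reacting atoms C3, C6, O8 and H3 form a ring of four atoms.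

The product has a new four-membered ring of C6, the ester oxygen, the methylene carbon and C3, closed by the new bond C3-C6. C6 now bears its methyl group and a hydroxyl group made of O8 and the former H3, and C3 has lost its hydrogen to become a carbon with no hydrogen on it.

Electronic energies in the gas phase, barriers from the minimum at the reactant end of the path; both levels on geometries from B3LYP-D3(BJ)/def2-SVP. Between M06-2X/def2-TZVP and ωB97M-V/def2-TZVP this step's barrier moves by -0.8 kcal/mol: from 93.2 kcal/mol to 92.4 kcal/mol. Among the 95 steps of its class computed alike the median move is -0.4 kcal/mol; between -1.8 kcal/mol and +0.6 kcal/mol lie eight of ten: this step lies inside that span. The class's median move, -0.4 kcal/mol, is small: what counts on a next step of this class computed alike is the allowance: the barrier at M06-2X/def2-TZVP with the median added came within 1.4 kcal/mol of the barrier at ωB97M-V/def2-TZVP in eight of ten or more of these steps. For this step the sum is 92.8 kcal/mol and the barrier at ωB97M-V/def2-TZVP 92.4 kcal/mol: 0.4 kcal/mol apart, within the allowance; without the median added the miss is 0.8 kcal/mol; this step is itself among the 95 steps counted.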